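`CS(=O)(=O)[N:8]=[N+:6]=[N-:4].C[C:9](CO)=[CH2:2]`

Question: how high is the barrier of this step at each level of theory applied to its optimised structures, and how far does the number differ from one level to the next?

At the saddle point the reacting atoms form a ring of five atoms, N8, N6, N4, C2 and C9, in the reaction `CS(=O)(=O)[N:8]=[N+:6]=[N-:4].C[C:9](CO)=[CH2:2]>>CS(=O)(=O)[N:8]1[N:6]=[N:4][CH2:2][C@@:9]1(C)CO`. The step drawn here, read from left to right, is a 1,3-dipolar cycloaddition of an azide to an alkene. On the left stand two molecules. In the azide `CS(=O)(=O)[N:8]=[N+:6]=[N-:4]` the chain N8, N6, N4 carries the sulfonyl group on N8, the formal positive charge on N6 and the formal negative charge on N4. In the alkene `[CH2:2]=[C:9](C)CO`, C9 bears a methyl group and a hydroxymethyl group, and C2 is a methylene end. The two ends of the chain meet the two ends of the double bond. N8-C9 forms and N4-C2 forms. C9-C2 drops to a single bond, and N8-N6 drops to a single bond. In the product `C[C@@:9]1(CO)[CH2:2][N:4]=[N:6][N:8]1S(C)(=O)=O`, N8 still carries the sulfonyl group, and C9 still carries its methyl and hydroxymethyl groups.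

The saddle point and the minima on both sides were optimised at B3LYP-D3(BJ)/def2-SVP in gas phase; every other level in this answer is a single point on those geometries. What barrier and what reaction energy does the level of the optimisation give? What does each single point give for the same two quantities, and what shift stands against the level of the optimisation?

Here the level is B3LYP-D3(BJ)/def2-SVP in the gas phase, energies are told in electronic energy and a barrier is measured from the separated molecules, save where something else is named. The level of the optimisation yields a barrier of 5.8 kcal/mol in electronic energy above the separated molecules at B3LYP-D3(BJ)/def2-SVP in the gas phase. The step comes with a -36.0 kcal/mol reaction energy in electronic energy between the separate, relaxed molecules of the two sides at B3LYP-D3(BJ)/def2-SVP in the gas phase.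

The first single point keeps the functional of the optimisation and takes another basis set. It yields a barrier of 5.7 kcal/mol in electronic energy above the separated molecules at B3LYP-D3(BJ)/6-31G(d)//B3LYP-D3(BJ)/def2-SVP in the gas phase. For the whole step, the same single point has a -36.1 kcal/mol reaction energy in electronic energy between the separate, relaxed molecules of the two sides at B3LYP-D3(BJ)/6-31G(d)//B3LYP-D3(BJ)/def2-SVP in the gas phase. In electronic energy in the gas phase, the change from B3LYP-D3(BJ)/def2-SVP to B3LYP-D3(BJ)/6-31G(d)//B3LYP-D3(BJ)/def2-SVP moves the barrier, counted from the separated molecules, by 0.1 kcal/mol: the two values count as about the same.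

The next single point differs from the optimisation in functional and in basis set. This calculation returns a barrier of 13.3 kcal/mol in electronic energy above the separated molecules at M06-2X/6-311+G(d,p)//B3LYP-D3(BJ)/def2-SVP in the gas phase. The step then carries a -39.5 kcal/mol reaction energy in electronic energy between the separate, relaxed molecules of the two sides at M06-2X/6-311+G(d,p)//B3LYP-D3(BJ)/def2-SVP in the gas phase. In electronic energy in the gas phase, the change from B3LYP-D3(BJ)/def2-SVP to M06-2X/6-311+G(d,p)//B3LYP-D3(BJ)/def2-SVP raises the barrier, counted from the separated molecules, by 7.5 kcal/mol.

The remaining single point also differs in functional and in basis set. Here the saddle point comes out with a barrier of 15.9 kcal/mol in electronic energy above the separated molecules at ωB97M-V/def2-TZVP//B3LYP-D3(BJ)/def2-SVP in the gas phase. The two sides of the step stand at a -35.6 kcal/mol reaction energy in electronic energy between the separate, relaxed molecules of the two sides at ωB97M-V/def2-TZVP//B3LYP-D3(BJ)/def2-SVP in the gas phase. In electronic energy in the gas phase, the change from B3LYP-D3(BJ)/def2-SVP to ωB97M-V/def2-TZVP//B3LYP-D3(BJ)/def2-SVP raises the barrier, counted from the separated molecules, by 10.1 kcal/mol.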